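`CC(C)(C)O[C@@:9]1(C)[CH2:6][CH:1]=[N:8]1`

Notes on this one. On C9 sit a tert-butoxy group, bound through its oxygen, and a methyl group, as drawn in `CC(C)(C)O[C@@:9]1(C)[CH2:6][CH:1]=[N:8]1>>CC(C)(C)O/[C:9](C)=[N:8]\[CH:1]=[CH2:6]`. C9 also holds the ring bonds to C6 and N8 and is the one stereocentre of the reactant. C6, next to it, is a methylene carbon, C1 bears one hydrogen, and N8 bears no group at all. The molecule is neutral, a four-membered ring of three carbons and one nitrogen with one double bond in it. That double bond joins C1 to N8. C9 and C1 stand opposite each other in the ring, as do C6 and N8. One molecule goes to one molecule here, and the product is an isomer of the reactant. Now the change at these atoms: C6-C9 breaks, the bond between the methylene carbon and the carbon with the two groups, and the ring opens. N8-C9 rises to a double bond. C1-N8 drops to a single bond, and C6-C1 rises to a double bond. New in the product is an open chain in which the C1-N8 bond stands between two double bonds, C6 is a terminal methylene end, and C9 is a stereocentre no more, with the tert-butoxy oxygen drawn on the same side of N8-C9 as C1.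

This reaction's class has a card (a summary in numbers, counted over reactions of one class), which rests on 46 reactions of our own computing; each is, as drawn, a four-electron ring opening of a 1-azetine; without exception they start from a 1-azetine with a methoxy or phenyl group at position 2 and a group at position 4, or a 4-methyl-1-azetine with a second group at position 4; where a reaction has more than one path, the card counts the one that forms the new carbon-nitrogen double bond in the (Z) form. A barrier counts from the minimum at the reactant end of the path; all energies are electronic, at ωB97M-V/def2-TZVP//B3LYP-D3(BJ)/def2-SVP in the gas phase. The barriers on the card centre on a median of 37.6 kcal/mol and, for eight of ten, stay between 35.7 kcal/mol and 41.6 kcal/mol. As an estimate for a member left out, the median of the others has a mean absolute error of 1.8 kcal/mol; for 65% of the members it lies within two kcal/mol. The other members' median gives this reaction 37.6 kcal/mol. Computed for this reaction itself, the barrier is 37.8 kcal/mol. Among the card's barriers this one lies inside the span that holds eight of ten. The estimate is 0.2 kcal/mol too low; this miss is smaller than the card's mean error, 1.8 kcal/mol. At the saddle point, in eight of ten of the card's reactions C6-C9 measures between 2.15 Å and 2.19 Å; the card's estimate is 2.17 Å, the calculated length 2.20 Å.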